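`[CH2:9]=[S+:2][O-:4].CCOC(=O)[C:5]#[CH:3]`

Start with what hangs on the atoms that will react. On the alkyne, C5 carries the ethyl ester group through its carbonyl carbon, and C3, at the other end of the triple bond, carries one hydrogen. On the sulfine, C9 is a bare methylene end, double-bonded to S2, and S2 also carries O4; the drawing puts a positive charge on S2 and a negative charge on O4. So the two ends of the sulfine are C9 and O4, with S2 between them. The reaction as drawn is `[CH2:9]=[S+:2][O-:4].CCOC(=O)[C:5]#[CH:3]>>CCOC(=O)[C:5]1=[CH:3][CH2:9][S:2][O:4]1`.

As drawn, from left to right, this step is a 1,3-dipolar cycloaddition of a sulfine (a thiocarbonyl oxide) to an alkyne.

Reading the right-hand side, two bonds form: C9-C3 and O4-C5. C9 lands on the alkyne carbon with the hydrogen, and O4 lands on the alkyne carbon with the ester group. C3-C5 is drawn triple on the left and double on the right, and C9-S2 is drawn double on the left and single on the right. The charges on S2 and O4 are gone from the drawing of the product. The product is a five-membered ring of three carbons, one sulfur and one oxygen, and the ester group stays on the ring carbon that is bonded to oxygen.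

For what comes next, unless something else is named, an energy here is an electronic energy at B3LYP-D3(BJ)/def2-SVP in the gas phase, and a barrier is counted from the complex of the two partners. Bond orders are Wiberg bond orders in the IAO basis.

Where on the path does the transition state lie? The transition state comes at 29% of the stretch of the path in which the bonds change, and judged by how far the bond changes have come, the transition state is early. Watch C9-C3 and O4-C5 at this spot: 29% into the stretch of the path in which the bonds change, the electronic energy at B3LYP-D3(BJ)/def2-SVP in the gas phase stands at 16.1 kcal/mol above the complex of the two partners; C9-C3 is 2.05 Å long (bond order 0.43), O4-C5 is 2.47 Å long (0.19). Counted up to the transition state, the calculation gives a 16.1 kcal/mol barrier in electronic energy above the complex of the two partners at B3LYP-D3(BJ)/def2-SVP in the gas phase. A second method on the same geometry gives a 23.7 kcal/mol barrier in electronic energy above the complex of the two partners at ωB97M-V/def2-TZVP//B3LYP-D3(BJ)/def2-SVP in the gas phase.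

Which of the two new bonds has come further at the transition state? At the transition state, C9-C3 is further along than O4-C5. Do they change together or one after the other over the path as a whole? Along the path O4-C5 lags behind C9-C3. At what point does each reach the middle of its change? C9-C3 reaches half of its change at 33% of the stretch of the path in which the bonds change, and O4-C5 reaches half of its change at 64% of that stretch.

Look again at C9-C3 and O4-C5: 98% into the stretch of the path in which the bonds change, the electronic energy at B3LYP-D3(BJ)/def2-SVP in the gas phase stands at 41.9 kcal/mol below the complex of the two partners; C9-C3 is 1.53 Å long (bond order 1.01), O4-C5 is 1.43 Å long (0.98). The point at 98% of that stretch is not the path's end: its energy stands 19.2 kcal/mol above the minimum at the product end of the path. The step comes out with a reaction energy of -61.1 kcal/mol in electronic energy between the minima at the two ends of the path at B3LYP-D3(BJ)/def2-SVP in the gas phase. A basis as small as def2-SVP describes oxidised sulfur poorly. B3LYP-D3(BJ)/def2-SVP puts this step's reaction energy too low: on the same geometries ωB97M-V/def2-TZVP gives -51.2 kcal/mol.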